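What exactly do people mean by the barrier of this step, when several numbers can be quoted for it?

Let us begin with the drawing and read off the groups around the reacting atoms: `C[C:1]#[N+:10][CH-:3]/[CH:8]=[C:5](/c1ccc(Cl)cc1)[CH3:2]>>C/[CH:1]=[N:10]/[CH:3]=[CH:8]\[C:5](c1ccc(Cl)cc1)=[CH2:2]`. H2 sits on C2, a methyl carbon attached to C5. C5 also carries the chlorophenyl ring and is doubly bonded to C8. C8 is joined to C3, which bears the formal negative charge, and C3 is joined to N10, which bears the formal positive charge. N10 is triply bonded to C1, and C1 carries the other methyl group. In the product, C1 holds the former H2: H2-C1 forms and H2-C2 breaks. Along the chain, C2-C5 rises to a double bond, C5-C8 drops to a single bond, C8-C3 rises to a double bond, and N10-C1 drops to a double bond.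

As drawn, from left to right, this step is a [1,6] shift of hydrogen from a methyl group, cis to the dipole on the far carbon of the vinyl group, to the nitrile carbon of a C-vinyl nitrile ylide, giving a 2-azatriene.

Two questions now stand open. How high is the climb from the reactant to the saddle point? And what becomes of that height when we vary the kind of energy or the starting point of the count?

We need a convention to begin with. Energies are given in electronic energy at ωB97M-V/def2-TZVP//B3LYP-D3(BJ)/def2-SVP in the gas phase and a barrier is counted from the reactant at its lowest located minimum, unless something else is named. On this convention, the step has a barrier of 13.9 kcal/mol at ωB97M-V/def2-TZVP//B3LYP-D3(BJ)/def2-SVP in the gas phase, in electronic energy, above the reactant at its lowest located minimum.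

Now take the kinds of energy one at a time. With zero-point energy included, the step shows a barrier of 11.7 kcal/mol at ωB97M-V/def2-TZVP//B3LYP-D3(BJ)/def2-SVP in the gas phase, in electronic energy with zero-point energy, above the reactant at its lowest located minimum. Turning to enthalpy, the calculation finds a barrier of 10.7 kcal/mol at ωB97M-V/def2-TZVP//B3LYP-D3(BJ)/def2-SVP in the gas phase, in enthalpy, above the reactant at its lowest located minimum. Free energy comes next, and here the step has a barrier of 13.5 kcal/mol at ωB97M-V/def2-TZVP//B3LYP-D3(BJ)/def2-SVP in the gas phase, in free energy (harmonic, 1 atm), above the reactant at its lowest located minimum.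

The treatment of low modes after Grimme gives each vibration an entropy between that of a harmonic oscillator and that of a free rotor, closer to the rotor the softer the vibration, while zero-point energy and enthalpy stay harmonic. With this treatment, the step shows a barrier of 13.0 kcal/mol at ωB97M-V/def2-TZVP//B3LYP-D3(BJ)/def2-SVP in the gas phase, in free energy (low modes after Grimme, 1 atm), above the reactant at its lowest located minimum.

The standard state remains to be varied. Harmonic modes give a barrier of 13.5 kcal/mol at ωB97M-V/def2-TZVP//B3LYP-D3(BJ)/def2-SVP in the gas phase, in free energy (harmonic, 1 M), above the reactant at its lowest located minimum. Low modes treated after Grimme give a barrier of 13.0 kcal/mol at ωB97M-V/def2-TZVP//B3LYP-D3(BJ)/def2-SVP in the gas phase, in free energy (low modes after Grimme, 1 M), above the reactant at its lowest located minimum.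

From where is the barrier counted? Every value so far starts from the reactant at its lowest located minimum. The minimum at the reactant end of the path is a starting point of its own. Counted from there, the step has a barrier of 11.9 kcal/mol at ωB97M-V/def2-TZVP//B3LYP-D3(BJ)/def2-SVP in the gas phase, in electronic energy, above the minimum at the reactant end of the path.

Where does the step lead? The calculation finds a -16.9 kcal/mol reaction energy at B3LYP-D3(BJ)/def2-SVP in the gas phase, in electronic energy, between the minima at the two ends of the path. The step has a -24.5 kcal/mol reaction energy at ωB97M-V/def2-TZVP//B3LYP-D3(BJ)/def2-SVP in the gas phase, in electronic energy, between the minima at the two ends of the path.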